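`C[C:9](C)(C)[CH:4]1C(O)=C[O+:6]=[C-:3]1`

Let us start with the bonds. C9-C3 forms and C9-C4 breaks. You see what that means: the quaternary carbon C9 of the tert-butyl group leaves the ring carbon C4 and ends up on the neighbouring ring carbon C3. Here is the whole step with its labels: `C[C:9](C)(C)[CH:4]1C(O)=C[O+:6]=[C-:3]1>>C[C:9](C)(C)[c:3]1[o:6]cc(O)[cH:4]1`.

Look at the starting structure, `C[C:9](C)(C)[CH:4]1[C-:3]=[O+:6]C=C1O`. It is a five-membered ring. C4 carries one hydrogen and the tert-butyl group. Next to it stands C3, drawn with a negative formal charge and a double bond to O6, which is drawn with a positive formal charge. What does the product look like? It is `C[C:9](C)(C)[c:3]1[cH:4]c(O)c[o:6]1`, a five-membered ring without formal charges, with the tert-butyl group on C3 beside O6. C4 keeps its hydrogen.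

Which atoms are tied up at the saddle point? C9, C4 and C3 form a three-membered ring of reacting atoms there, and the C3-O6 bond, which changes as well, lies outside that ring.

Now you need energies, and that calls for a convention. For what comes next, the level is B3LYP-D3(BJ)/def2-SVP in the gas phase and the energies are given in electronic energy, unless something else is named; a barrier is counted from the minimum at the reactant end of the path. The saddle point and the minima on both sides were optimised at that level; every other level named below is a single point on those structures.

So here are your questions. How high is the barrier for this migration? And what happens to that number when you go to another level?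

Take the shifts one level at a time. In the calculation, set against B3LYP-D3(BJ)/def2-SVP, M06-2X/def2-TZVP//B3LYP-D3(BJ)/def2-SVP moves the barrier, counted from the minimum at the reactant end of the path, by 0.6 kcal/mol, which counts as about the same, both in electronic energy in the gas phase. For the other level, set against B3LYP-D3(BJ)/def2-SVP, ωB97M-V/def2-TZVP//B3LYP-D3(BJ)/def2-SVP raises the barrier, counted from the minimum at the reactant end of the path, by 1.1 kcal/mol, both in electronic energy in the gas phase.

And the barriers themselves, in the same order? Computed for this migration, with the saddle point and the minima on both sides kept as optimised at B3LYP-D3(BJ)/def2-SVP, the barrier in electronic energy above the minimum at the reactant end of the path in the gas phase comes to 26.5 kcal/mol at B3LYP-D3(BJ)/def2-SVP, 25.9 kcal/mol at M06-2X/def2-TZVP and 27.6 kcal/mol at ωB97M-V/def2-TZVP.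

What about the energy between the two ends of the path? The geometry's own level yields a -62.7 kcal/mol reaction energy in electronic energy between the minima at the two ends of the path at B3LYP-D3(BJ)/def2-SVP in the gas phase. Next you have a -61.6 kcal/mol reaction energy in electronic energy between the minima at the two ends of the path at M06-2X/def2-TZVP//B3LYP-D3(BJ)/def2-SVP in the gas phase. Then comes a -59.2 kcal/mol reaction energy in electronic energy between the minima at the two ends of the path at ωB97M-V/def2-TZVP//B3LYP-D3(BJ)/def2-SVP in the gas phase.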